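Drawn as `C#CC(C)(C)[CH2:5][OH:8]>>C#CC(C)(C)[CH:5]=[O:8].[H][H]`, the first reaction has four named atoms. C5 is the methylene carbon of a primary alcohol, joined to a quaternary carbon that also bears two methyl groups and an ethynyl group. O8 is the hydroxyl oxygen on C5. H8 is the hydrogen on O8, and H5 is one of the two hydrogens on C5. The starting molecule has a terminal alkyne at one end and the alcohol at the other, and it holds no ring as drawn.

Drawn as `[H]/N=[CH:12]\[C:9](O)=[C:3](\C)[O:1]C>>[H]/N=[CH:12]\[O:1]C.C[C:3]#[C:9]O`, the second reaction has four named atoms of its own. C3 and C9 are the two carbons of a carbon-carbon double bond. C3 bears a methyl group and the methoxy oxygen O1, while C9 bears a hydroxyl group and C12. C12 is an imine carbon: it carries one hydrogen and is double-bonded to a nitrogen that carries a hydrogen too. O1 is an ether oxygen, held between C3 and a methyl group. This starting molecule holds no ring either, and its alkene stands in the middle, flanked by four different groups.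

The alcohol gives off hydrogen in this step. H8-H5 forms: the hydrogen from O8 and the hydrogen from C5 meet and leave as a hydrogen molecule. C5-H5 breaks, and O8-H8 breaks in the same step. C5-O8 rises to a double bond. At the saddle point H8, H5, C5 and O8 form a ring of four atoms. What stands at the end and was absent at the start is an aldehyde group, with C5 bearing one hydrogen and a double bond to O8, and a free hydrogen molecule beside it. The change at C5 and O8 turns a primary alcohol into an aldehyde, with the carbon chain untouched. The ethynyl group, the two methyl groups and the quaternary carbon are drawn alike on both sides of the arrow. All seven heavy atoms stay in one molecule.

The alkene comes apart in this step. C12-O1 forms: the imine carbon takes up the methoxy oxygen. C9-C12 breaks, and C3-O1 breaks in the same step. C9-C3 rises to a triple bond. At the saddle point C12, C9, C3 and O1 form a ring of four atoms. Two molecules stand at the end. One holds C12 with its hydrogen, its double bond to the nitrogen and a new single bond to O1, whose methyl group has come along. The other is a hydroxy alkyne, with the methyl group on C3, the hydroxyl group on C9 and a triple bond between them. Every hydrogen stays on the atom that bears it at the start. The eight heavy atoms split four and four.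

Side by side, the two drawings have one bookkeeping in common. In each, one single bond forms, two single bonds break, and the bond between two neighbouring atoms goes up by one order. In each, the two bonds that break sit on those neighbouring atoms. The atoms involved part ways: the alcohol's changes touch two hydrogens, a carbon and an oxygen, while the alkene's changes touch three carbons and an oxygen, and all its changing bonds join heavy atoms. The alcohol starts with ten bonds to hydrogen and the aldehyde ends with eight, the other two hydrogens now joined to each other. The alkene starts with nine, and its two products end with nine between them. The alcohol holds seven heavy atoms and the alkene eight. In the first reaction the skeleton of heavy atoms stays whole; in the second it is cut in two. A triple bond stands on both sides of the first reaction, in the ethynyl group; in the second reaction a triple bond appears only on the right.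

Read across both drawings, in the first reaction a hydrogen is among the atoms whose bonds form or break, in the second reaction none is; both start from one molecule and end as more than one; the two are paired because their electronic barriers lie within 5.0 kcal/mol, their heavy atoms within three, they share no molecule and are not of one class. Away from the named atoms the two molecules differ as well: the alcohol carries an ethynyl group and two methyl groups, the alkene a hydroxyl group, an imine nitrogen and two methyl groups.

All barriers here stand at ωB97M-V/def2-TZVP on geometries from B3LYP-D3(BJ)/def2-SVP in the gas phase; each barrier is counted from the minimum at the reactant end of the path. Zero-point and thermal terms come from a frequency calculation at B3LYP-D3(BJ)/def2-SVP, at 298.15 K. For the first reaction, in kcal/mol: 90.6 in electronic energy, 84.8 with zero-point energy, 84.7 as an enthalpy, 85.0 as a free energy (harmonic, 1 atm), 84.9 as a free energy (low modes after Grimme, 1 M). From electronic energy to free energy, the second reaction's barrier in kcal/mol reads 89.7 (electronic energy), 87.0 (zero-point energy added), 86.9 (enthalpy), 87.4 (free energy, harmonic, 1 atm), 87.2 (free energy, low modes after Grimme, 1 M).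

On the left of each drawing stands one molecule, and on the right stand two. From 1 atm to 1 M neither free-energy barrier moves: in each reaction one species becomes one saddle point. Apart from the standard state, the last step moves the first reaction's barrier by about 0.0 and the second's by about -0.2 kcal/mol: the low modes' treatment after Grimme.

The two barriers, within 1.0 kcal/mol of each other in electronic energy, lie 2.3 kcal/mol apart in free energy (low modes after Grimme, 1 M), the second reaction's the higher. Zero-point energy gives -3.1, the step to enthalpy 0.0, the step to free energy -0.2 and the last step +0.1 kcal/mol to the first reaction's barrier less the second's: in sum -3.2 kcal/mol, from +0.9 kcal/mol in electronic energy to -2.3 kcal/mol in free energy (low modes after Grimme, 1 M); a plus raises the first reaction's barrier against the second's. The largest of the four parts is that of zero-point energy; in 81 of every 100 pairs of this kind (a hydrogen at the changing bonds in one reaction alone; both from one molecule to more than one) drawn as this one is, computed alike, in which one step leads at all, the same step leads. Adding zero-point energy moves the first reaction's barrier by -5.8 and the second reaction's by -2.7 kcal/mol: the first reaction's step is the lower by 3.1 kcal/mol.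

The bond C5-H5 sits on the methylene carbon of the alcohol, the carbon joined to the quaternary carbon and to O8. In the calculation, the first reaction has ten modes above 2,500 cm-1 in the reactant and eight at the saddle point; the second has nine and nine; in both the first count equals the number of bonds to hydrogen atoms; the first reaction has two such modes fewer at its saddle point and two bonds to hydrogen that break, C5-H5 and O8-H8; the second reaction has none fewer and none that breaks. Taking the hydrogen stretches apart from everything else, of the two zero-point steps the modes above 2,500 cm-1 give -9.9 in the first reaction and -0.8 kcal/mol in the second, 9.1 kcal/mol apart, the lower in the first reaction; all other modes together give +4.1 in the first and -1.9 kcal/mol in the second. For the alcohol and the alkene, as in 82 of 100 pairs of this kind, the reaction with a hydrogen among the atoms whose bonds form or break has the lower zero-point step; this share is counted over all pairs of the kind, and asks only which zero-point step is the lower. The modes above 2,500 cm-1 are the stretches of the bonds to hydrogen; in the first reaction the two bonds to hydrogen that break have no such stretch at the saddle point, and these stretches' zero-point energy comes off the barrier; all other modes together take back 6.0 kcal/mol of the 9.1 kcal/mol that the modes above 2,500 cm-1 put between the two zero-point steps.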